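How high is the barrier for `CC(=O)[C@H:3]([O:8][C:2](C)=[O:9])[CH2:5]c1ccccc1>>C[C:2]([OH:9])=[O:8].CC(=O)/[CH:3]=[CH:5]\c1ccccc1`, and what does its transition state look like?

The forecaster pictured the carbonyl oxygen O9 reaching over to H5 on C5 as C3-O8 stretched. As drawn, from left to right, this step is an ester pyrolysis (syn elimination of an acid from a carboxylic or carbonic ester).

Let us read the drawing carefully before going on. C5 carries the phenyl ring and H5. C3 carries the acetyl group and O8. O8 is joined to C2, and C2 also holds the carbonyl oxygen O9. Across the step, H5-O9 forms, while H5-C5 and C3-O8 break. In the drawn products, C5-C3 rises to a double bond, O8-C2 rises to a double bond and C2-O9 drops to a single bond. The reacting atoms H5, O9, C2, O8, C3 and C5 make a ring of six atoms at the transition state.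

From these structures the forecaster reasoned that the phenyl ring on C5 should stabilise the developing double bond. It thought the acetyl group on C3 should make the departure of O8 somewhat harder. It argued that a product double bond conjugated with both the ketone and the phenyl ring should lower the energy of the transition structure. The cis arrangement across the new double bond would cost some energy and would keep the barrier from dropping further. The forecaster weighed these effects to reach its barrier. The forecaster assumed that C3-O8 would be partway broken at the saddle point. It pictured H5 roughly midway between C5 and O9. The forecaster concluded that the transition state would be central, with breaking and forming both partway along.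

Now let us take what the calculation has to say, one item at a time. What follows is electronic energy at ωB97M-V/def2-TZVP on geometries from B3LYP-D3(BJ)/def2-SVP in the gas phase wherever nothing else is named, with each barrier counted from the reactant at its lowest located minimum. For the overall step the calculation has a reaction energy of 19.7 kcal/mol in electronic energy between the separate, relaxed molecules of the two sides at ωB97M-V/def2-TZVP//B3LYP-D3(BJ)/def2-SVP in the gas phase. For the climb to the saddle point, keeping the structures of the saddle point and of the minima on both sides as B3LYP-D3(BJ)/def2-SVP gave them, the barrier in electronic energy above the reactant at its lowest located minimum in the gas phase is 49.3 kcal/mol at B3LYP-D3(BJ)/def2-SVP, 52.0 kcal/mol at B3LYP/6-31G(d), 49.5 kcal/mol at B3LYP-D3(BJ)/def2-TZVP, 50.4 kcal/mol at PBE0-D3(BJ)/def2-TZVP and 54.0 kcal/mol at ωB97M-V/def2-TZVP. The blind forecast of 38.0 kcal/mol for the barrier in electronic energy above the reactant at its lowest located minimum at ωB97M-V/def2-TZVP//B3LYP-D3(BJ)/def2-SVP in the gas phase came out 16.0 kcal/mol too low.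

That saddle point has a single imaginary frequency of 1648i cm-1, and the path has a single stage.

Let us follow the hydrogen now. On its departing side the path leads from H5-C5 at 1.10 Å at the reactant end of the path to H5-C5 at 1.40 Å at the transition state. On its arriving side the saddle point has H5-O9 at 1.22 Å, on the way to H5-O9 at 0.97 Å at the product end of the path. The blind forecast of 1.30 Å for H5-O9 at the transition state came out 0.08 Å too long, which counts as a hit.

Next comes the carbon-oxygen bond to the departing group, which runs from C3-O8 at 1.42 Å at the reactant end of the path to C3-O8 at 1.85 Å at the transition state. The forecast of 2.05 Å for C3-O8 came out 0.20 Å too long.

Now the motion at the saddle point. Of the stretching of the three forming and breaking bonds in the imaginary mode, H5-C5 makes up 51%, and of the stretching of the three forming and breaking bonds in the imaginary mode, H5-O9 makes up 48%. The remaining bond completes the count: of the stretching of the three forming and breaking bonds in the imaginary mode, C3-O8 makes up 1%. Along the path H5-O9 and C3-O8 change together.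

Bond orders and charges give a second view of the same structure. Charges are IAO charges and bond orders are Wiberg bond orders in the IAO basis, at B3LYP-D3(BJ)/def2-SVP. The three bonds in the drawn change show H5-O9 with a bond order of 0.44 at the transition state, H5-C5 with a bond order of 0.39 and C3-O8 with a bond order of 0.46. Beside them stand C5-C3 with a bond order of 1.27, O8-C2 with a bond order of 1.41 and C2-O9 with a bond order of 1.42. Comparing two of the breaking bonds directly, the bond order of C3-O8 at the transition state, 0.46, is larger than that of H5-C5, 0.39.

The migrating atom carries 0.16 e on H5 at the reactant end of the path and 0.29 e on H5 at the transition state. The departing ester oxygen carries -0.34 e on O8 at the reactant end of the path and -0.42 e on O8 at the transition state.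

How far have the bonds come at the saddle point? H5-O9 stands at 53% of its change in bond order, H5-C5 stands at 59% of its change in bond order, and C3-O8 stands at 51% of its change in bond order. The three forming and breaking bonds have made 54% of their change in bond order on average. The blind forecast that the transition state would be central holds: the transition state is central.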